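On seeing `n1c([c:9](OC)[cH:6][cH:2]c1N(C)c1c2c(cccc2)nc(C)c1)O.F[C:4](F)F>>F[C:4](F)([C@@H:6]1[CH:2]C(N(c2cc(nc3ccccc32)C)C)=NC(O)=[C:9]1OC)F`, the forecaster thought of a strongly electrophilic radical meeting an electron-rich ring. As drawn, the step is an attack of a small carbon radical on a ring carbon of a six-membered aromatic ring.

What can be read from the drawing alone? In the reactant C6 carries hydrogen and sits in the six-membered ring between C2 and C9, and C9 carries the methoxy group. In the product C6 also carries the trifluoromethyl group, and C6-C4 is the new bond. The drawing shows nothing breaking. The ring bonds C6-C2 and C9-C6 drop to single bonds as drawn.

What has to be known to judge the barrier? The forecaster reasoned that the hydroxyl, methoxy and amino groups should offset the pull of the ring nitrogen. The forecaster argued that the polar match with the radical was good, so the electronic barrier should be very small. The loss of the aromatic ring might offset some of that. The approach to C6 should remain fairly open. The forecaster expected entropy to dominate the free energy barrier, since two separate species must come together at the standard state.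

What about the new bond at the transition state? The forecaster inferred that a low barrier and an exothermic step should mean an early transition state. It expected C6-C4 to stay long there, somewhat longer than in additions to plain benzene because the ring is activated.

Each of these claims wants a number, and an energy means nothing until its terms are known: counting starts at the separated molecules, with gas-phase free energy (298 K and 1 atm, Grimme's treatment of low modes). Both energies and geometries were produced by OrbMol v2 (a neural network potential).

Which sign does the step carry? It comes out with a reaction energy of -6.6 kcal/mol, between the isolated, relaxed molecules of both sides. How high, then, is the climb? The computed step has a 15.3 kcal/mol barrier, and the blind guess of 10.5 kcal/mol for the barrier ended up 4.8 kcal/mol too low. A single starting conformer underlies the barrier.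

What do the ring bonds look like in the three pictures? The optimised structures have C6-C2 of length 1.39 Å at the path's reactant end, C6-C2 measuring 1.42 Å in the transition state and C6-C2 measuring 1.50 Å at the end of the path. The other ring bond at C6 gives C9-C6 at 1.38 Å in the path's first minimum, C9-C6 measuring 1.41 Å in the transition state and C9-C6 measuring 1.49 Å at the end of the path.

One distance remains, that of the bond that forms. The calculation finds C6-C4 at 1.54 Å in the path's last minimum. Beside it stands C6-C4 measuring 2.16 Å at the saddle, and the guess of 2.35 Å for C6-C4 was 0.19 Å too long. The potential was fitted to ωB97M-V in def2-TZVPD. A shift fitted to DFT on like steps raised the energy of the separated reactants by four tenths of a kcal/mol.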